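`C[C:7](C)=[CH2:9].O=[N+]([O-])c1ccc([C:10](=[O:4])[O:1][OH:2])cc1>>C[C:7]1(C)[CH2:9][O:2]1.O=[N+]([O-])c1ccc([C:10]([OH:4])=[O:1])cc1`

`C[C:7](C#N)=[CH2:9].O=[N+]([O-])c1ccc([C:10](=[O:4])[O:1][OH:2])cc1>>C[C@@:7]1(C#N)[CH2:9][O:2]1.O=[N+]([O-])c1ccc([C:10]([OH:4])=[O:1])cc1`

Taken from left to right as drawn, the one reaction is an epoxidation of an alkene by a peracid (the Prilezhaev reaction) and so is the other.

The methyl member and the cyano member have one partner in common on the left-hand side, the peracid `O=[N+]([O-])c1ccc([C:10](=[O:4])[O:1][OH:2])cc1`, and one product in common on the right-hand side, the carboxylic acid `O=[N+]([O-])c1ccc([C:10]([OH:4])=[O:1])cc1`. Beside the peracid, the left-hand side of the methyl member holds the alkene `C[C:7](C)=[CH2:9]`, and that of the cyano member the alkene `C[C:7](C#N)=[CH2:9]`. On the right-hand side, the methyl member has the epoxide `C[C:7]1(C)[CH2:9][O:2]1` and the cyano member the epoxide `C[C@@:7]1(C#N)[CH2:9][O:2]1`, each with a three-membered ring. In both members, the right-hand side has three bonds that the left-hand side has not: C9-O2 and C7-O2, which close the ring, and H2-O4. O2-H2 and O2-O1 are gone. C9-C7 drops to a single bond, C10-O4 drops to a single bond, and O1-C10 rises to a double bond. The one group that is changed stands on C7: a methyl group in the methyl member, a cyano group in the cyano member. On the left-hand side this group sits on C7 of the double bond, and on the right-hand side on C7 of the ring, so on each side it is attached directly to an atom whose bonds change.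

A reaction energy is, for both members, the difference between the separate, relaxed molecules of the two sides, left-hand side subtracted from right-hand side; the structures of reactants and products were optimised once, at B3LYP-D3(BJ)/def2-SVP, and their harmonic frequencies come from that level too; the four reaction energies are computed at B3LYP-D3(BJ)/def2-SVP for the gas phase; reaction energies are ranked with their signs, the more negative being the lower, and not ranked at 1.0 kcal/mol or less apart; in the zero-point-corrected energy each molecule's electronic energy is raised by the zero-point energy of its harmonic vibrations.

The reaction energies in electronic energy are -50.7 kcal/mol (the methyl member) and -45.3 kcal/mol (the cyano member): a difference of 5.4 kcal/mol, and the methyl member lies lower.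

Taken in the zero-point-corrected energy, the reaction energy is -49.1 kcal/mol in the methyl member's case and -44.0 kcal/mol in the cyano member's, so that the methyl member lies 5.1 kcal/mol lower.

Subtracting the methyl member's reaction energy from the cyano member's gives the energy of a formal exchange: the cyano member's reaction forwards, the methyl member's backwards.

The methyl member's reaction energy shifts by +1.6 kcal/mol between electronic energy and the zero-point-corrected energy; the cyano member's shifts by +1.3 kcal/mol: the difference goes from +5.4 kcal/mol to +5.1 kcal/mol, a change of 0.3 kcal/mol.

From 412 reactions of this class 570 pairs were formed and counted: a pair's difference changes by a median of 0.1 kcal/mol, against 1.5 kcal/mol for a reaction energy alone, both as sizes; in eight pairs out of ten the change is 0.2 kcal/mol or less; of 314 pairs with a lower member in electronic energy, that member is still the lower in the zero-point-corrected energy in 288, the other one in none, and the call is too close in 26; that count includes this pair.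

For one more pair from the class, estimate the difference in the zero-point-corrected energy by the one in electronic energy; eight times out of ten the two lie within 0.2 kcal/mol; in 288 of the 314 ranked pairs the lower member stays the same; for a single reaction energy the median shift is 1.5 kcal/mol, two times the difference's 0.1 kcal/mol or more; agreement between the two settings is counted; the accuracy of the harmonic treatment is a separate matter.

Held against that rule, this pair's difference changes by 0.3 kcal/mol, outside the rule's 0.2 kcal/mol; in electronic energy as in the zero-point-corrected energy, the lower reaction energy belongs to the methyl member.

How often such an estimate holds was counted on some computed cases of the class; for further cases it may hold less often.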